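`C/C(c1ccncc1)=[C:4]1/[CH2:1][C:9](=O)[O:2]1`

A methyl group and a pyridyl group share the alkene carbon that is doubly bonded to C4 in `C/C(c1ccncc1)=[C:4]1/[CH2:1][C:9](=O)[O:2]1`; the pyridine ring is bonded through the carbon opposite its nitrogen, C1 is a methylene carbon, and C9 carries a carbonyl oxygen. The step as drawn is `C/C(c1ccncc1)=[C:4]1/[CH2:1][C:9](=O)[O:2]1>>CC(c1ccncc1)=[C:4]=[CH2:1].O=[C:9]=[O:2]`. As drawn, from left to right, this step is a loss of carbon dioxide from a 4-alkylidene beta-lactone to an allene.

The reactant side holds one molecule, a lactone whose ring has four members. O2, the ester oxygen, sits on the alkene carbon C4, which makes the ring an enol ester. The product side holds two molecules. One is the allene `[CH2:1]=[C:4]=C(C)c1ccncc1`, in which C4 is the central carbon of the two adjacent double bonds and C1 is the methylene end. The other is carbon dioxide `O=[C:9]=[O:2]`, in which C9 is the central carbon and O2 is one of the two oxygens. Two bonds break, both in the ring: C1-C9, between the methylene carbon and the carbonyl carbon, and O2-C4, between the ester oxygen and the alkene carbon. These two lie opposite each other in the ring, so the ring comes apart into two fragments. Each fragment keeps one of the other two ring bonds. C1-C4 rises to a double bond in the allene, and C9-O2 rises to a double bond in carbon dioxide.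

Both reaction energies are taken between the separate, relaxed molecules of the two sides, the reactant side's energy being taken off the product side's; the level is B3LYP-D3(BJ)/def2-SVP in the gas phase, for geometries and harmonic frequencies too; throughout this class one molecule becomes two; free energies are for ideal gases at 298.15 K, each species at 1 atm. The correction of this step is -13.6 kcal/mol: its reaction energy is 0.3 kcal/mol in electronic energy and -13.3 kcal/mol in free energy. One molecule ends as two, so vibration has turned into free motion: the entropy term alone comes to -11.5 kcal/mol; the remaining -2.1 kcal/mol of the correction comes from zero-point energy and thermal enthalpy. Class aside, over 8,144 computed steps in which one molecule becomes two, none larger than 24 non-hydrogen atoms, the median of the corrections is -15.1 kcal/mol and four in five fall between -17.1 kcal/mol and -13.3 kcal/mol; so a step of no known class is estimated by its electronic reaction energy less 15.1 kcal/mol, with 2.0 kcal/mol as the margin. The margin is too narrow for some kinds of splitting, though, which take off about 18 kcal/mol. Counting this class alone, 60 steps give a median correction of -14.1 kcal/mol, four in five between -14.3 kcal/mol and -13.6 kcal/mol; this step lies at the upper end of that range. Knowing the class sharpens the estimate: take 14.1 kcal/mol off the electronic reaction energy of a further step to reach the one in free energy, margin 0.5 kcal/mol (how far that range reaches from its median); it is the correction's spread that the margin measures: how accurate the reaction energy is at this level is another matter. Worked on this step, the rule by the count of molecules gives -14.8 kcal/mol; computed: -13.3 kcal/mol; 1.5 kcal/mol apart, inside the count's margin of 2.0 kcal/mol. Worked with the class's median, 0.3 kcal/mol less 14.1 kcal/mol comes to -13.8 kcal/mol, 0.5 kcal/mol from the computed -13.3 kcal/mol, inside the class's margin of 0.5 kcal/mol; the nearer estimate is the class's.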